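`O=[C:9]([N:4]=[N+:1]=[N-:3])[c:6]1ccc(C(F)(F)F)cc1`

Read from the drawing, the carbonyl carbon C9 carries three groups: its oxygen, the azide chain through N4, and the benzene ring through C6. The azide chain runs N4, N1, N3: N4 is bonded to C9 and to N1, N1 bears the formal positive charge, and N3 bears the formal negative charge. C6 is a ring carbon with hydrogen on both of its ortho positions and on both meta positions. The trifluoromethyl group stands para to C6, on a ring carbon that is not a reacting atom. The step as drawn is `O=[C:9]([N:4]=[N+:1]=[N-:3])[c:6]1ccc(C(F)(F)F)cc1>>[N:3]#[N:1].O=[C:9]=[N:4][c:6]1ccc(C(F)(F)F)cc1`. On the left stands one molecule, the acyl azide `[N-]=[N+]=NC(=O)c1ccc(C(F)(F)F)cc1`. On the right stand two, molecular nitrogen `N#N` and the aryl isocyanate `O=C=Nc1ccc(C(F)(F)F)cc1`. The step drawn here, read from left to right, is a Curtius rearrangement.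

Two bonds break and one forms. C6-C9 breaks, so the ring leaves the carbonyl carbon. C6-N4 forms, so the ring ends up on the nitrogen that was already bonded to C9. N4-N1 breaks, and this separates N1 and N3 from the rest of the molecule as one diatomic product. Two further bonds change their order without forming or breaking. C9-N4 rises to a double bond, and C9 ends up with two double bonds, one to its oxygen and one to N4. N1-N3 rises to a triple bond, and the formal charges drawn on N1 and N3 are gone from the products. The carbon-oxygen bond is drawn double on both sides and stands outside the list of changing bonds. The ring and its trifluoromethyl group are drawn unchanged on both sides and travel with C6 from C9 to N4.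

Among the three bonds that form or break, C6 belongs to two and N4 belongs to two. C6-N4 joins these two atoms directly, and each of them also has a bond that breaks. The drawn structures name these bonds, but they give neither the height of the barrier nor the extent of each change at the saddle point. For those two questions the path was followed from the saddle point down to both ends.

Counted from the minimum at the reactant end of the path, the energies are electronic, at B3LYP-D3(BJ)/def2-SVP in the gas phase; how far a bond has come is measured by the share made of its change in Wiberg bond order from end to end of the path. 41.1 kcal/mol up to the saddle point, -47.2 kcal/mol from end to end of the path. At the saddle point C6-N4 measures 2.12 Å (bond order 0.18), C6-C9 measures 1.56 Å (bond order 0.79) and N4-N1 measures 1.78 Å (bond order 0.50). At the saddle point the three forming and breaking bonds have come 34% of their way on the mean; its class, 165 steps computed alike, has a median of 35%, with eight of ten from 33% to 36%: this step lies at the lower edge of that span, within a point of its end. Of these steps the half with a reaction energy of -47.7 kcal/mol or under has its saddle points at a median of 35%, the other half at 35%: within a point of each other: in this class the two halves do not part; this step is of the less downhill half. Beside two other classes computed alike, from the most downhill on, each with its median reaction energy and the median of how far the bonds have come at its saddle points: this step's own class, 165 steps: -47.7 kcal/mol, 35%; 2,117 steps of the kind a Claisen-type [3,3]-sigmatropic rearrangement of an allyl vinyl or allyl aryl ether, sulfide or amine: -16.3 kcal/mol, 44%; 34 steps of the kind a Nazarov cyclisation: -2.8 kcal/mol, 45%. Within 2 points of the median of this step's class: there lie eight of ten or more of its steps, and so much a next step of the class has to allow for. On the same geometries the more reliable ωB97M-V/def2-TZVP gives this step a barrier of 31.8 kcal/mol. For steps of this kind ωB97M-V/def2-TZVP puts the reaction energy about 8 kcal/mol lower than B3LYP-D3(BJ)/def2-SVP does, which would make it about -55 kcal/mol for this step. At ωB97M-V/def2-TZVP the median reaction energy for this step's class would be about -56 kcal/mol in place of -47.7 kcal/mol.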